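`C[C@@H:8]1[O:7][CH:5]=[C:9]1c1ccoc1`

Methyl and one hydrogen on C8, a furan ring on C9, one hydrogen on C5: that is what sits at the reacting atoms of `C[C@@H:8]1[O:7][CH:5]=[C:9]1c1ccoc1>>C/[CH:8]=[C:9](\c1ccoc1)[CH:5]=[O:7]`. The step drawn here, read from left to right, is a four-electron ring opening of a 2H-oxete.

The reactant is a four-membered ring with one oxygen in it. Going round, C8 is joined to O7, O7 to C5, C5 to C9 by the ring's one double bond, and C9 back to C8. C8 is the saturated ring carbon and the one stereocentre of the molecule as drawn. O7 is bound to that saturated carbon on one side and to the alkene carbon C5 on the other. C9 is the other alkene carbon, and the furan ring is joined to it by a single bond. The furan is attached through the ring carbon next but one to its oxygen, and none of its own bonds changes in this step.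

Four bonds change between the labelled atoms. O7-C8 breaks, and that opens the ring. O7-C5 rises to a double bond. C5-C9 drops to a single bond. C8-C9 rises to a double bond.

The product is an open-chain aldehyde: C5 now bears its hydrogen and the carbonyl oxygen O7, and C9 bears that aldehyde group and the furan ring. C8 keeps its methyl group and hydrogen and is a stereocentre no longer. As drawn, the methyl group and the furan ring stand on the same side of the new alkene, with the aldehyde group on the opposite side.

Both barriers are electronic energies in the gas phase, counted from the reactant at its lowest located minimum, on geometries from B3LYP-D3(BJ)/def2-SVP. At B3LYP-D3(BJ)/def2-SVP this step's barrier is 24.4 kcal/mol, at B3LYP-D3(BJ)/def2-TZVP 22.7 kcal/mol: a move by -1.7 kcal/mol. Of its class 206 steps are computed alike: for them that move has a median of -1.8 kcal/mol, and eight of ten lie between -2.4 kcal/mol and -1.3 kcal/mol: this step lies inside that span. The barrier at B3LYP-D3(BJ)/def2-SVP with the class's median added came within 0.6 kcal/mol of the barrier at B3LYP-D3(BJ)/def2-TZVP in eight of ten or more of these steps: allow for as much on a next step of the class. For this step too the sum came within the allowance: 22.6 kcal/mol, 0.1 kcal/mol from its barrier at B3LYP-D3(BJ)/def2-TZVP.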